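`C[C:5]1([OH:4])C([CH:8]=[O:2])[C:6]1(C)C`

Which bonds have to be made and broken among C5, C6, C8, O2, O4 and H4 in `C[C:5]1([OH:4])C([CH:8]=[O:2])[C:6]1(C)C>>C[C:5](C1[CH:8]([OH:2])[C:6]1(C)C)=[O:4]`? A carbon-carbon bond forms, a hydrogen-oxygen bond forms, a carbon-carbon bond breaks, a hydrogen-oxygen bond breaks, a carbon-oxygen single bond becomes a double bond and a carbon-oxygen double bond becomes a single bond: this step and the other members of its class, steps that start from one molecule, taken from two public data sets and computed anew, share this pattern of bonds. The sorting looks at the changing bonds and at which of them share an atom, at nothing beyond in the molecule; the members hold up to 10 non-hydrogen atoms.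

What does the reactant hold? It is one molecule built on a three-membered carbon ring of C5, C6 and a third, unlabelled carbon. C5 bears a methyl group and the hydroxy group made of O4 and H4. C6 bears two methyl groups. The unlabelled ring carbon bears one hydrogen and a formyl group, whose carbon C8 bears a hydrogen and is doubly bonded to O2.

Which atoms change partners? C5-C6 breaks, and that opens the ring. C6-C8 forms. O4-H4 breaks and O2-H4 forms, and H4 is then on the oxygen of the former formyl group. C5-O4 rises to a double bond, and C8-O2 drops to a single bond. At the saddle point the reacting atoms C5, C6, C8, O2, O4 and H4 form a ring of six atoms.

What is new in the product? A new three-membered ring joins C6, C8 and the unlabelled carbon. C8 now bears a hydroxy group and a hydrogen, and the unlabelled carbon bears an acetyl group, whose carbonyl carbon is C5 and whose carbonyl oxygen is O4.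

One level throughout, B3LYP-D3(BJ)/def2-SVP, geometries and harmonic frequencies included; 298.15 K, an ideal gas at 1 atm; in this class one molecule passes through the saddle point; each barrier is taken from the minimum at the reactant end of the path. Zero-point energy, thermal enthalpy and entropy all change on the way up; the first two changes, and minus the temperature times the third, make the electronic barrier a free energy of activation. -4.2 kcal/mol: that is the correction of this step, whose barrier is 41.3 kcal/mol in electronic energy and 37.1 kcal/mol in free energy. Taken alone the entropy term amounts to -0.4 kcal/mol; with one molecule, translation is kept and rotation nearly so, and what changes is vibration. 162 steps of the class are counted: their median correction is -2.6 kcal/mol, and four of five run from -4.0 kcal/mol to -1.5 kcal/mol; this step's correction lies under that range. With only the electronic barrier of a further step in hand: take off 2.6 kcal/mol, keep 1.4 kcal/mol as margin; at least four of five counted steps lay inside. For this step the median correction gives 38.7 kcal/mol, the computed barrier 37.1 kcal/mol: a gap of 1.6 kcal/mol, outside the margin. On the same geometries the more reliable ωB97M-V/def2-TZVP gives this step an electronic barrier of 48.7 kcal/mol.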